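Right, I start from the drawing: `O=C1CC[N+:8](=[CH2:4])[N-:2]1.CC(=O)N(C)C[C:9]#[CH:3]>>CC(=O)N(C)C[C:9]1=[CH:3][CH2:4][N:8]2CCC(=O)[N:2]21`

The left partner is a five-membered ring. N8 carries the formal positive charge and is double-bonded to the methylene carbon C4. Its ring neighbour N2 carries the formal negative charge and is bonded to the ring carbonyl carbon. Now the alkyne. C3 is the terminal carbon and bears one hydrogen. C9 bears a methylene group, and that methylene is attached to a nitrogen with a methyl and an acetyl group. The product settles the connections. Two bonds form: C4-C3 and N2-C9. C4-N8 drops to a single bond. C3-C9 is drawn triple on the left and double on the right. A second five-membered ring closes, made of C9, C3, C4, N8 and N2.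

The step drawn here, read from left to right, is a 1,3-dipolar cycloaddition of an azomethine imine to an alkyne.

I turn to the geometry. The saddle point and the minima on both sides were optimised at B3LYP-D3(BJ)/def2-SVP. Every other level I use is a single point on those structures. That leaves me three questions. How high is the barrier at the geometry's own level? How far apart are the barriers from the two possible starting points? What does each other level give for this saddle point?

I need a convention now. Unless the sentence names something else, read every energy as electronic energy at B3LYP-D3(BJ)/def2-SVP in the gas phase and every barrier as measured from the separated molecules.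

I begin with the separated partners. The step has a 0.6 kcal/mol barrier above the separated molecules, in electronic energy at B3LYP-D3(BJ)/def2-SVP in the gas phase. I take that as my reference. The path also holds a complex of the two partners. Starting there, the step has an 11.4 kcal/mol barrier above the complex of the two partners, in electronic energy at B3LYP-D3(BJ)/def2-SVP in the gas phase. Counted from the complex of the two partners the barrier in electronic energy at B3LYP-D3(BJ)/def2-SVP in the gas phase is 10.8 kcal/mol higher than counted from the separated molecules. One caution: in a basis of this size each partner borrows the other's basis functions once the two are close, which lowers the complex and the transition state by a few kcal/mol against the separated molecules (basis-set superposition).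

Next I look at the two ends of the step. The calculation assigns it a -66.1 kcal/mol reaction energy between the separate, relaxed molecules of the two sides, in electronic energy at B3LYP-D3(BJ)/def2-SVP in the gas phase.

I move on to the next level, B3LYP-D3(BJ)/def2-TZVP. How high is the saddle point there? The step now has a 5.7 kcal/mol barrier above the separated molecules, in electronic energy at B3LYP-D3(BJ)/def2-TZVP//B3LYP-D3(BJ)/def2-SVP in the gas phase. From B3LYP-D3(BJ)/def2-SVP to B3LYP-D3(BJ)/def2-TZVP//B3LYP-D3(BJ)/def2-SVP the barrier, counted from the separated molecules, rises by 5.1 kcal/mol; both barriers are in electronic energy in the gas phase. For the two ends, I note a -55.6 kcal/mol reaction energy between the separate, relaxed molecules of the two sides, in electronic energy at B3LYP-D3(BJ)/def2-TZVP//B3LYP-D3(BJ)/def2-SVP in the gas phase.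

One level remains, PBE0-D3(BJ)/def2-TZVP. I ask the same two things. The two ends come out with a -65.8 kcal/mol reaction energy between the separate, relaxed molecules of the two sides, in electronic energy at PBE0-D3(BJ)/def2-TZVP//B3LYP-D3(BJ)/def2-SVP in the gas phase. The saddle point comes out with a 3.6 kcal/mol barrier above the separated molecules, in electronic energy at PBE0-D3(BJ)/def2-TZVP//B3LYP-D3(BJ)/def2-SVP in the gas phase. From B3LYP-D3(BJ)/def2-SVP to PBE0-D3(BJ)/def2-TZVP//B3LYP-D3(BJ)/def2-SVP the barrier, counted from the separated molecules, rises by 3.0 kcal/mol; both barriers are in electronic energy in the gas phase.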